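`O=[C:9]=[O:6].C=C[CH:4](C)[NH2:7]`

Look at the bonds you have to make and break. C9-H4 and O6-H7 form, C4-H4 and N7-H7 break. Along the way, C4-N7 rises to a double bond and C9-O6 drops to a single bond. Where do the atoms sit to begin with? In `C=C[CH:4](C)[NH2:7]`, C4 carries H4, a methyl group, a vinyl group and N7, and N7 carries H7. In `O=[C:9]=[O:6]`, C9 is the central carbon and O6 is one of its two oxygens. So H4 travels from C4 to C9, H7 travels from N7 to O6, and you end up with `O=CO` and `[H]/N=C(/C)C=C`.

At the saddle point, the reacting atoms C9, H4, C4, N7, H7 and O6 form a ring of six atoms. That saddle point and the minima on both sides were optimised at B3LYP-D3(BJ)/def2-SVP. Every other level in this case is a single point on those geometries. So what is open? How high is the barrier at the geometry's own level? What do the other levels give for these structures? And what separates the two sides of the reaction?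

Now to the energies. What follows is electronic energy at B3LYP-D3(BJ)/def2-SVP in the gas phase wherever nothing else is named, with each barrier counted from the separated molecules. In the calculation, the step has to cross a barrier of 36.6 kcal/mol in electronic energy above the separated molecules at B3LYP-D3(BJ)/def2-SVP in the gas phase.

Next, strip the dispersion term from the geometry's own level and stay on the same basis set. That single point carries a barrier of 40.7 kcal/mol in electronic energy above the separated molecules at B3LYP/def2-SVP//B3LYP-D3(BJ)/def2-SVP in the gas phase. Two further levels bring other functionals and a second basis set. The first of them yields a barrier of 47.9 kcal/mol in electronic energy above the separated molecules at M06-2X/def2-TZVP//B3LYP-D3(BJ)/def2-SVP in the gas phase. The second yields a barrier of 47.4 kcal/mol in electronic energy above the separated molecules at ωB97M-V/def2-TZVP//B3LYP-D3(BJ)/def2-SVP in the gas phase.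

What about the two ends of the step? Set the products against the reactants, and the geometry's own level delivers a reaction energy in electronic energy between the separate, relaxed molecules of the two sides at B3LYP-D3(BJ)/def2-SVP in the gas phase that comes to 22.7 kcal/mol. Next in line comes a reaction energy in electronic energy between the separate, relaxed molecules of the two sides at B3LYP/def2-SVP//B3LYP-D3(BJ)/def2-SVP in the gas phase that comes to 22.1 kcal/mol. Then you have a reaction energy in electronic energy between the separate, relaxed molecules of the two sides at M06-2X/def2-TZVP//B3LYP-D3(BJ)/def2-SVP in the gas phase that comes to 23.1 kcal/mol. The last of the four is a reaction energy in electronic energy between the separate, relaxed molecules of the two sides at ωB97M-V/def2-TZVP//B3LYP-D3(BJ)/def2-SVP in the gas phase that comes to 23.5 kcal/mol.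

Back to the barrier, and to the shifts. What does the dispersion term do at the saddle point? At B3LYP-D3(BJ)/def2-SVP, in electronic energy, the D3(BJ) dispersion term lowers the barrier, counted from the separated molecules, by 4.1 kcal/mol. And how far do the other two levels stand from the geometry's own level? Take them in the same order. In electronic energy in the gas phase, the change from B3LYP-D3(BJ)/def2-SVP to M06-2X/def2-TZVP//B3LYP-D3(BJ)/def2-SVP raises the barrier, counted from the separated molecules, by 11.2 kcal/mol. For the remaining level, in electronic energy in the gas phase, the change from B3LYP-D3(BJ)/def2-SVP to ωB97M-V/def2-TZVP//B3LYP-D3(BJ)/def2-SVP raises the barrier, counted from the separated molecules, by 10.7 kcal/mol.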